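`COC/[N:5]=[C:7](C)/[CH:2]=[C:4](/C)[O:9][C:6](C)=O`

What changes in this open-chain molecule when the acetyl group on O9 ends up on N5?

Let's read the groups off the drawing: `COC/[N:5]=[C:7](C)/[CH:2]=[C:4](/C)[O:9][C:6](C)=O>>COC[N:5](/[C:7](C)=[CH:2]\[C:4](C)=[O:9])[C:6](C)=O`.

As drawn, from left to right, this step is a 1,5-shift of an acyl group from oxygen to nitrogen.

On the left stands an open chain with an imine at one end and an enol acetate at the other. A methoxymethyl group sits on the imine nitrogen N5, and a methyl group sits on each of C7 and C4. C2, between those two carbons, carries one hydrogen. C6 is the carbonyl carbon of the acetyl group, and its bond to the chain runs to the enol oxygen O9. From O9 to N5 the chain passes through C4, C2 and C7.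

On the right stands a single molecule as well. N5 is now an amide nitrogen bearing the acetyl group, and O9 is the oxygen of a ketone at C4. The new bond is N5-C6, and the bond that is gone is O9-C6. Along the chain, C7-C2 rises to a double bond and C4-O9 rises to a double bond. N5-C7 drops to a single bond and C2-C4 drops to a single bond. The carbon-carbon double bond of the product joins C7, which bears the amide nitrogen, to C2, which is bonded to the ketone carbon C4.

In this class one molecule becomes another; a single level serves throughout, B3LYP-D3(BJ)/def2-SVP in the gas phase, for geometries and harmonic frequencies too; both reaction energies are taken between the reactant and the product, each at its lowest located minimum, the reactant side's energy being taken off the product side's; free energies are for ideal gases at 298.15 K, each species at 1 atm. In electronic energy the reaction energy is -14.1 kcal/mol, in free energy -12.9 kcal/mol: this step's correction comes to +1.2 kcal/mol. By itself the entropy term is +0.6 kcal/mol: no molecule is gained or lost, so little free motion is traded for vibration or back; zero-point energy and thermal enthalpy make up the other +0.6 kcal/mol of the correction. Class aside, over 14,077 computed steps in which one molecule becomes another, none larger than 26 non-hydrogen atoms, 0.0 kcal/mol is the median correction, and from -1.7 kcal/mol to +2.8 kcal/mol lie four in five; without a class to go by, the estimate is the electronic reaction energy itself, give or take 2.8 kcal/mol. Counting this class alone, 156 steps give a median correction of +1.4 kcal/mol, four in five between +0.5 kcal/mol and +2.4 kcal/mol; the step told here stands inside that range. The finer rule puts the reaction energy in free energy of a further step of the class at its electronic reaction energy plus 1.4 kcal/mol, margin 1.0 kcal/mol, that range's farthest reach from its median; the two margins come from how far the corrections scatter; the error of the level itself is in neither. On this step the coarser rule adds nothing: -14.1 kcal/mol against -12.9 kcal/mol computed, 1.2 kcal/mol apart, inside the coarser rule's margin of 2.8 kcal/mol. Worked with the class's median, -14.1 kcal/mol plus 1.4 kcal/mol comes to -12.7 kcal/mol, 0.2 kcal/mol from the computed -12.9 kcal/mol, inside the class's margin of 1.0 kcal/mol; on this step the class's rule is the closer of the two.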